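`CC[C:9](/[CH:6]=[N:8]/c1cc(F)cc(F)c1)=[N+:1]=[N-:4]`

Start with the left-hand structure. C9 carries an ethyl group and the diazo unit, with N1 bonded to C9 and N4 at the end. Next to C9 stands C6, a carbon with one hydrogen, double-bonded to the imine nitrogen N8. N8 in turn carries a phenyl ring with fluorine on two of its carbons. N8, C6, C9, N1 and N4 make an open chain, with N8 and N4 at its two ends.

The reaction as drawn is `CC[C:9](/[CH:6]=[N:8]/c1cc(F)cc(F)c1)=[N+:1]=[N-:4]>>CC[c:9]1[cH:6][n:8](-c2cc(F)cc(F)c2)[n:4][n:1]1`. The step drawn here, read from left to right, is a ring closure of an alpha-diazoimine to a 1,2,3-triazole.

The two ends of the chain join: N8-N4 forms, and this one new bond closes the ring. The product has a five-membered ring. The ethyl group stays on C9, the hydrogen on C6 and the fluorinated phenyl ring on N8. In the drawn product, C6-C9 gains double-bond character, and N8-C6 and C9-N1 each drop to a single bond.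

What I want to know as someone who makes rings is the height of the barrier, and a barrier always belongs to some level. The saddle point and the minima on both sides were optimised at B3LYP-D3(BJ)/def2-SVP, in the gas phase. Every other level here is a single point on those geometries. How high is the barrier at each level? What does the reaction energy come to? How far do the barriers differ from level to level?

Unless something else is named, barriers are counted from the minimum at the reactant end of the path and given in electronic energy, in the gas phase, at B3LYP-D3(BJ)/def2-SVP. On that footing the step has a 7.2 kcal/mol barrier above the minimum at the reactant end of the path, in electronic energy at B3LYP-D3(BJ)/def2-SVP in the gas phase. The next level, with the same basis set, brings a 7.7 kcal/mol barrier above the minimum at the reactant end of the path, in electronic energy at B3LYP/def2-SVP//B3LYP-D3(BJ)/def2-SVP in the gas phase. Changing the basis set, on those same geometries, yields a 7.5 kcal/mol barrier above the minimum at the reactant end of the path, in electronic energy at B3LYP/6-31G(d)//B3LYP-D3(BJ)/def2-SVP in the gas phase. The last level on my list, with another functional, comes to an 8.5 kcal/mol barrier above the minimum at the reactant end of the path, in electronic energy at ωB97X-D/def2-SVP//B3LYP-D3(BJ)/def2-SVP in the gas phase.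

Now the reaction energies. For the ring closure, the geometry's own level has a -19.2 kcal/mol reaction energy between the minima at the two ends of the path, in electronic energy at B3LYP-D3(BJ)/def2-SVP in the gas phase. Next in line stands a -18.2 kcal/mol reaction energy between the minima at the two ends of the path, in electronic energy at B3LYP/def2-SVP//B3LYP-D3(BJ)/def2-SVP in the gas phase. The change of basis set brings a -18.6 kcal/mol reaction energy between the minima at the two ends of the path, in electronic energy at B3LYP/6-31G(d)//B3LYP-D3(BJ)/def2-SVP in the gas phase. The last level yields a -25.1 kcal/mol reaction energy between the minima at the two ends of the path, in electronic energy at ωB97X-D/def2-SVP//B3LYP-D3(BJ)/def2-SVP in the gas phase.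

That leaves the barriers set against the geometry's own level, taken in the same order. From B3LYP-D3(BJ)/def2-SVP to B3LYP/def2-SVP//B3LYP-D3(BJ)/def2-SVP the barrier, counted from the minimum at the reactant end of the path, moves by 0.5 kcal/mol: the two values count as about the same; both barriers are in electronic energy in the gas phase. Turning to the other basis set, from B3LYP-D3(BJ)/def2-SVP to B3LYP/6-31G(d)//B3LYP-D3(BJ)/def2-SVP the barrier, counted from the minimum at the reactant end of the path, moves by 0.3 kcal/mol: the two values count as about the same (this shift includes the effect of dropping the dispersion correction); both barriers are in electronic energy in the gas phase. And for the last level, from B3LYP-D3(BJ)/def2-SVP to ωB97X-D/def2-SVP//B3LYP-D3(BJ)/def2-SVP the barrier, counted from the minimum at the reactant end of the path, rises by 1.3 kcal/mol; both barriers are in electronic energy in the gas phase.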